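`c1cncc([C@H]2C[C:3](=[O:1])c3ccccc3O2)c1.[RuH:5]<-1<-2<-3<-4<-56(<-[c]7(C)[cH]1[c]5(C)[cH]2[c]4(C)[cH]73)<-[NH2:6]CC[N]6S(=O)(=O)C`

The organic partner is a chromanone with a pyridyl group on the ring carbon beside the ring oxygen. Its ketone, carbon C3 with oxygen O1, bonds to no metal and stays outside the coordination sphere of the other partner. The step joins this chromanone ketone and the ruthenium hydride complex: `c1cncc([C@H]2C[C:3](=[O:1])c3ccccc3O2)c1.[RuH:5]<-1<-2<-3<-4<-56(<-[c]7(C)[cH]1[c]5(C)[cH]2[c]4(C)[cH]73)<-[NH2:6]CC[N]6S(=O)(=O)C>>c1cncc([C@H]2C[C@H:3]([OH:1])c3ccccc3O2)c1.[Ru:5]<-1<-2<-3<-4<-56(<-[c]7([cH]1[c]5(C)[cH]2[c]4([cH]73)C)C)[N](CC[NH:6]6)S(C)(=O)=O`. The step is the reduction of a carbonyl group by a ruthenium hydride and the amine bound beside it. The two drawn molecules form one complex at the start and at the end. The origin of geometries and energies is OrbMol v2 (a neural network potential). In the starting complex Ru5 bears mesitylene and a mesylated ethylenediamine. The metal also holds H5, and N6 holds H6. As drawn, C3-H5 and O1-H6 form while Ru5-H5 and N6-H6 break. This is one step of the cycle, from a complex taken as formed. The pyridyl group stays as drawn on both sides of the step.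

The forecaster saw the structures, the type of step, the method and a remark on the start, but no number. The forecaster judged H5 strongly hydridic, with the electron-rich mesitylene pushing density onto Ru5, and it reasoned that the mesyl group made N6-H6 more acidic, a good donor to O1, giving a pre-organised start. It expected the ketone to be a poorer acceptor than a simple aryl ketone, as the ring oxygen donates through the fused benzene ring into the carbonyl, and it judged the remote pyridyl group of little effect. It reasoned that an edge-to-face contact between the fused ring on C3 and the mesitylene would ease the saddle point a little. It expected a concerted but asynchronous transfer, with the hydride moving first and H6 staying mostly on N6 at the transition state before following downhill. It judged the saddle point moderately early to central, with Ru5-H5 only a little stretched and C3-H5 still long. It reasoned that donation from the sulfonamide nitrogen and the alcohol held to N6 would support the amido product, yet that losing the conjugated carbonyl would make the step mildly uphill.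

What did the calculation find at the saddle point? The aromatic ring on C3 faces the ring ligand of Ru5, and the opposite arrangement was not computed. At the saddle point the hydride lies nearer to carbon than to the metal but still bridges both, and the proton is on the move. How far has the hydride travelled? C3-H5 is 1.21 Å at the transition state; for C3-H5 at the transition state the guess came to 1.60 Å, 0.39 Å too long. At the transition state Ru5-H5 measures 1.93 Å; the guess for Ru5-H5 at the transition state, 1.75 Å, came out 0.18 Å too short. How far has the proton travelled? At the transition state O1-H6 stands at 1.32 Å, and at the saddle point N6-H6 stands at 1.18 Å. At the transition state O1-C3 stands at 1.33 Å, and Ru5-N6 is 2.09 Å at the saddle. The angle Ru5-H5-C3 is 153° at the saddle point, and at the transition state the angle N6-H6-O1 comes to 167°. No bond lengths are given for the start and the end, as too few were checked. The path runs through to the alcohol, and it is less sure that no ion pair, with the hydride alone moved, lies on the way behind a saddle point of its own.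

What does the energy profile give? OrbMol v2 imitates ωB97M-V/def2-TZVPD, and a small network trained at this level on like steps corrected its electronic energies. Zero-point energy is left out of the electronic energies, and a hydrogen moves in this step. The scale is gas-phase electronic energy, from the first minimum. The path passes a saddle point 17.2 kcal/mol above the start. The start is one located arrangement of the partners, in one conformer, which need not be the lowest. The guess for the barrier, 9.0 kcal/mol, ended up 8.2 kcal/mol too low. The second minimum sits 8.2 kcal/mol above the first, and the end faces a return barrier of 9.0 kcal/mol. On end minus start the forecaster gave 4.0 kcal/mol, which is 4.2 kcal/mol too low.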